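`C=CC[N+:6](=[CH2:3])[O-:8].N#C/[CH:2]=[CH:1]\C#N`

One spot changes in this series: the group on N6. Four groups go there: allyl, ethyl, tert-butyl and cyclopropyl. Everything else about the reaction stays the same, so one drawing serves as the model, and the allyl case will do: `C=CC[N+:6](=[CH2:3])[O-:8].N#C/[CH:2]=[CH:1]\C#N>>C=CC[N:6]1[CH2:3][C@@H:2](C#N)[C@@H:1](C#N)[O:8]1`.

On the left stands the nitrone `C=CC[N+:6](=[CH2:3])[O-:8]`, and beside it the alkene `N#C/[CH:2]=[CH:1]\C#N`. The nitrone offers three atoms in a row: C3, a methylene end, doubly bonded to N6, then O8, singly bonded to N6. A plus charge is drawn on N6 and a minus charge on O8. The alkene offers C2 and C1, each carrying one cyano group. Two bonds form, C3-C2 and O8-C1. C3-N6 drops to a single bond, and so does C2-C1. At the transition state the reacting atoms form a ring of five atoms. The product `C=CC[N:6]1[CH2:3][C@@H:2](C#N)[C@@H:1](C#N)[O:8]1` carries that ring as N6, C3, C2, C1 and O8, with the two cyano groups still on C2 and C1. All four members make these same changes.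

The other three nitrones are `[CH2:3]=[N+:6]([O-:8])CC` with the ethyl group, `[CH2:3]=[N+:6]([O-:8])C(C)(C)C` with the tert-butyl group and `[CH2:3]=[N+:6]([O-:8])C1CC1` with the cyclopropyl group. In each, the varied group is bonded straight to N6, the middle atom of the three, and neither new bond forms at that group. The members sort by the carbon that joins the group to N6. The allyl and ethyl groups both join through a methylene carbon. Next to that carbon the allyl group has a carbon-carbon double bond, which stays untouched in the product, and the ethyl group has a methyl group. The tert-butyl group joins through a carbon bearing three methyl groups. The cyclopropyl group joins through a carbon of a three-membered ring.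

With the reacting atoms the same throughout, how high is the barrier for each group? And what else moves from member to member alongside it?

A word on the energies first: unless something else is named, an energy here is an electronic energy at ωB97M-V/def2-TZVP on geometries from B3LYP-D3(BJ)/def2-SVP in the gas phase and a barrier is counted from the separated molecules. The members are compared by their exo transition states, and the endo ones are left out. Take the two groups joined through a methylene carbon: the barrier in electronic energy above the separated molecules at ωB97M-V/def2-TZVP//B3LYP-D3(BJ)/def2-SVP in the gas phase for the allyl member, 6.3 kcal/mol, is lower than that for the ethyl member, 7.5 kcal/mol. Now the remaining pair: the barrier in electronic energy above the separated molecules at ωB97M-V/def2-TZVP//B3LYP-D3(BJ)/def2-SVP in the gas phase for the tert-butyl member, 6.7 kcal/mol, is lower than that for the cyclopropyl member, 8.0 kcal/mol. All four barriers sit inside a range of 1.7 kcal/mol between the lowest and the highest value of the barrier in electronic energy above the separated molecules at ωB97M-V/def2-TZVP//B3LYP-D3(BJ)/def2-SVP in the gas phase in the series.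

What about the whole reaction, from the separate molecules to the finished ring? For the allyl compound, closing the ring comes with a reaction energy of -32.4 kcal/mol in electronic energy between the separate, relaxed molecules of the two sides at ωB97M-V/def2-TZVP//B3LYP-D3(BJ)/def2-SVP in the gas phase for the allyl member. Next stands a reaction energy of -30.4 kcal/mol in electronic energy between the separate, relaxed molecules of the two sides at ωB97M-V/def2-TZVP//B3LYP-D3(BJ)/def2-SVP in the gas phase for the ethyl member. After that comes a reaction energy of -30.8 kcal/mol in electronic energy between the separate, relaxed molecules of the two sides at ωB97M-V/def2-TZVP//B3LYP-D3(BJ)/def2-SVP in the gas phase for the tert-butyl member. The set is completed by a reaction energy of -31.6 kcal/mol in electronic energy between the separate, relaxed molecules of the two sides at ωB97M-V/def2-TZVP//B3LYP-D3(BJ)/def2-SVP in the gas phase for the cyclopropyl member.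

Now to the saddle point itself, and for the bonds and atoms that come next, the charges are IAO charges and the bond orders are of Wiberg's kind, in the IAO basis, at B3LYP-D3(BJ)/def2-SVP. Where on the path does it sit? The transition state is central in all four members.

How far has the new C3-C2 bond come in each member? C3-C2 has covered 45% of the way to its product bond order at the transition state of the allyl member, and C3-C2 has covered 45% of the way to its product bond order at the transition state of the ethyl member. For the other pair, C3-C2 has covered 48% of the way to its product bond order at the transition state of the tert-butyl member, and C3-C2 has covered 51% of the way to its product bond order at the transition state of the cyclopropyl member.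

The second new bond can be read as a plain distance. How long is O8-C1 at the saddle point? The optimised structures of the two methylene-linked groups have O8-C1 at 2.04 Å at the transition state of the allyl member and O8-C1 at 2.04 Å at the transition state of the ethyl member. The remaining two structures have O8-C1 at 2.02 Å at the transition state of the tert-butyl member and O8-C1 at 2.07 Å at the transition state of the cyclopropyl member.

And the charges on the two alkene carbons, C2 and C1, which carry the cyano groups? The allyl structure has C2 with a charge of -0.21 e at the transition state of the allyl member and C1 with a charge of -0.10 e. The ethyl structure has C2 with a charge of -0.21 e at the transition state of the ethyl member and C1 with a charge of -0.10 e. The tert-butyl structure has C2 with a charge of -0.20 e at the transition state of the tert-butyl member and C1 with a charge of -0.09 e. The cyclopropyl structure has C2 with a charge of -0.19 e at the transition state of the cyclopropyl member and C1 with a charge of -0.11 e.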